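Start with the bonds that form and break, all of them on one palladium centre: `[Pd:2]([Br:4])(<-[C:1]1N(C)C(C)=C(C)N1C)[CH2:3][CH2:6]c1c(c(ccc1)Cl)C(OCN1C(c2ccccc2S1(=O)=O)=O)=O>>[PdH:2]<-1(<-[CH:6](c2cccc(c2C(OCN2S(c3c(cccc3)C2=O)(=O)=O)=O)Cl)=[CH2:3]1)(<-[C:1]1N(C(=C(C)N1C)C)C)[Br:4]`

In the drawing Pd2-H6 forms while C6-H6 breaks; C6 joins Pd2 as part of the bound alkene. The change drawn is a beta-hydride elimination at palladium. In the starting complex Pd2 carries a tetramethyl imidazolylidene carbene and bromide. OrbMol v2 (a neural network potential) gave energies and geometries.

Read the rest of the start off the drawing. The carbene ring is five-membered, with C1 between two nitrogens, and each ring atom apart from C1 carries a methyl group. The third group on Pd2 is the alkyl chain, attached through the methylene C3. C3 is joined to C6, and C6 carries H6 and an aryl ring. That ring has an ester on the position next to C6 and a chlorine on the far side of the ester. The ester oxygen leads through a methylene to the nitrogen of a five-membered ring that holds a sulfonyl group and a carbonyl and is fused to benzene. None of this large side arm takes part in the bond changes. In the end drawing, C3 and C6 share a double bond and sit together on Pd2, with the former H6, Br4 and C1 around them.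

Does H6 already touch the metal before the step begins? The drawing leaves it out, but at the start H6 and C6 are already held by Pd2, an agostic contact. Which groups face each other across Pd2, and does that pairing change? At the start C3 stands across Pd2 from C1, at the end the former H6 from Br4; rearranged forms were left out.

Now follow the hydrogen along the path. C6-H6 runs from 1.20 Å in the first minimum to 1.62 Å at the transition state. Pd2-H6 is 1.58 Å at the saddle and 1.53 Å in the second minimum.

Then come the two carbons of the chain. Pd2-C6 goes from 2.30 Å in the first minimum to 2.23 Å at the transition state. In the first minimum Pd2-C3 is 2.01 Å, at the transition state 2.11 Å, in the second minimum 2.27 Å. C3-C6 moves from 1.49 Å through 1.41 Å in the transition structure to 1.36 Å.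

The two ligands stay on the metal throughout. Pd2-C1 is 2.09 Å in the first minimum, 2.05 Å in the transition state and 2.00 Å in the second minimum. At the transition state Pd2-Br4 stands at 2.50 Å; it is 2.44 Å in the first minimum and 2.55 Å in the second minimum.

OrbMol v2 imitates ωB97M-V/def2-TZVPD; a small network taught at that level on like steps corrected its electronic energies.

With the shape in hand, turn to the energies along the path.

The measure is gas-phase electronic energy, from the starting form.

The path crosses a saddle point 1.9 kcal/mol above the start.

A single starting conformer underlies the barrier.

The step ends 6.8 kcal/mol below its start. Keep two cautions beside these numbers. In one direction, forward or back, the barrier lies near the method's error. Electronic energies include no zero-point energy, while a hydrogen moves in this step.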